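`o1[cH:2][cH:4][cH:5][cH:8]1.C1CC1[C:7](C1CC1)=[S:9]`

Two bonds have to form, C2-C7 and C8-S9, in `o1[cH:2][cH:4][cH:5][cH:8]1.C1CC1[C:7](C1CC1)=[S:9]>>C1CC1[C:7]1(C2CC2)[C@H:2]2O[C@H:8]([CH:5]=[CH:4]2)[S:9]1`. C2 and C8 are the two ring carbons next to the oxygen of furan, and C7 and S9 are the two ends of the thiocarbonyl group, with two cyclopropyl rings on C7. No bond breaks outright: C7-S9 drops to a single bond, C4-C5 rises to a double bond, and C2-C4 and C5-C8 drop to single bonds. The step drawn here, read from left to right, is a hetero-Diels-Alder reaction of a diene with a thiocarbonyl compound.

One saddle point connects these two ends, and its barrier can be quoted in several ways. How high is it? What happens to the number when the kind of energy changes? And what happens when the count starts somewhere else?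

Convention for these notes: energies are given in electronic energy at ωB97M-V/def2-TZVP//B3LYP-D3(BJ)/def2-SVP in the gas phase and a barrier is counted from the separated molecules, unless something else is named. The plain number for this saddle point is a barrier of 16.4 kcal/mol at ωB97M-V/def2-TZVP//B3LYP-D3(BJ)/def2-SVP in the gas phase, in electronic energy, above the separated molecules.

Next rung: zero-point energy. For that kind the calculation has a barrier of 17.3 kcal/mol at ωB97M-V/def2-TZVP//B3LYP-D3(BJ)/def2-SVP in the gas phase, in electronic energy with zero-point energy, above the separated molecules. Enthalpy comes next, with a barrier of 16.8 kcal/mol at ωB97M-V/def2-TZVP//B3LYP-D3(BJ)/def2-SVP in the gas phase, in enthalpy, above the separated molecules. Then free energy, in its harmonic form: the saddle point stands at a barrier of 30.5 kcal/mol at ωB97M-V/def2-TZVP//B3LYP-D3(BJ)/def2-SVP in the gas phase, in free energy (harmonic, 1 atm), above the separated molecules. With the low modes after Grimme, the step has a barrier of 30.3 kcal/mol at ωB97M-V/def2-TZVP//B3LYP-D3(BJ)/def2-SVP in the gas phase, in free energy (low modes after Grimme, 1 atm), above the separated molecules.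

One more choice remains on this ladder. The standard state is the reference pressure or concentration to which the free energy of each species is referred, and for dissolved species it is a fixed concentration. On the molar basis, the harmonic treatment gives a barrier of 28.6 kcal/mol at ωB97M-V/def2-TZVP//B3LYP-D3(BJ)/def2-SVP in the gas phase, in free energy (harmonic, 1 M), above the separated molecules. The low-mode treatment on that basis gives a barrier of 28.4 kcal/mol at ωB97M-V/def2-TZVP//B3LYP-D3(BJ)/def2-SVP in the gas phase, in free energy (low modes after Grimme, 1 M), above the separated molecules.

Up to here, every count has started at the separated molecules. The two partners also form a complex at the reactant end of the path, and that minimum is a starting point of its own. Counted from there, the step has a barrier of 20.5 kcal/mol at ωB97M-V/def2-TZVP//B3LYP-D3(BJ)/def2-SVP in the gas phase, in electronic energy, above the complex of the two partners. Enthalpy from the same minimum gives a barrier of 19.7 kcal/mol at ωB97M-V/def2-TZVP//B3LYP-D3(BJ)/def2-SVP in the gas phase, in enthalpy, above the complex of the two partners. Free energy with the low modes after Grimme gives a barrier of 23.2 kcal/mol at ωB97M-V/def2-TZVP//B3LYP-D3(BJ)/def2-SVP in the gas phase, in free energy (low modes after Grimme, 1 atm), above the complex of the two partners.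

How far apart do the two zeros lie? Counted from the complex of the two partners the barrier in electronic energy at B3LYP-D3(BJ)/def2-SVP in the gas phase is 5.7 kcal/mol higher than counted from the separated molecules. Keep basis-set superposition in mind: with a double-zeta basis, partners that sit close use each other's basis functions, so the complex and the saddle point both come out a few kcal/mol too low relative to the separated molecules.

Now the far end of the path, the product `C1=C[C@H]2O[C@@H]1C(C1CC1)(C1CC1)S2`. The step shows a 5.5 kcal/mol reaction energy at B3LYP-D3(BJ)/def2-SVP in the gas phase, in electronic energy, between the minima at the two ends of the path. The step also has a -0.8 kcal/mol reaction energy at ωB97M-V/def2-TZVP//B3LYP-D3(BJ)/def2-SVP in the gas phase, in electronic energy, between the minima at the two ends of the path.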